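How high is the barrier of this step? I turn to the drawing.

`[RhH:3]<-1(<-[CH2:4]=[CH:1]1C[C@H](O)[C@@H]1[C@]2([C@H](CC(=O)C2=C)CC1)O)(<-[C-:2]#[O+])(<-[P](C1CCCCC1)(C1CCCCC1)C1CCCCC1)<-[C-]#[O+]>>[Rh:3](<-[C-:2]#[O+])(<-[C-]#[O+])(<-[P](C1CCCCC1)(C1CCCCC1)C1CCCCC1)[C@H:1](C[C@@H]([C@@H]1[C@]2(O)C(C(=O)C[C@@H]2CC1)=C)O)[CH3:4]`

Both geometries and energies come from OrbMol v2 (a neural network potential). I look at the metal first. At the start Rh3 bears tricyclohexylphosphine and two carbon monoxide ligands. Beside them sit H3 and the side-on alkene C1-C4. C4 is the terminal carbon. C1 carries the chain that runs through a hydroxyl-bearing carbon into a fused ring system, which also holds a ketone and another terminal alkene. C2 is the carbon of one carbon monoxide. As drawn, C4-H3 forms, and Rh3-H3 and Rh3-C4 break. The drawing shows an insertion of an alkene into a rhodium-hydrogen bond that gives the branched alkyl. At the start the alkene lies across the line from Rh3 to H3, so its turn is part of the climb.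

The forecaster saw the drawing, the type of step and a note on the start, and no number. It took the start for a crowded, electron-saturated hydride and reckoned that the alkene had to rotate while the hydride bent toward C4, and both motions added to the cost. It judged that the carbonyls drew density from the metal, which left the alkene weakly held and its rotation affordable, and it thought hydride transfer itself easy on rhodium. Putting the metal on internal C1 looked to it like the less favourable orientation, with the branched chain pressing against the large phosphine, and it set the barrier a little above that of a simple terminal alkene. It saw the product as an electron-poorer secondary alkyl whose new carbon-hydrogen bond and weak, hindered rhodium-carbon bond repaid the lost alkene and hydride bonds, with some relief from a weak contact of the new methyl group or the nearby hydroxyl group, and it called the step a little uphill. At the transition state it pictured a metal-hydrogen bond stretched only a little, with H3 still far from C4, a hydride sliding across in strong contact with the metal.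

Now the calculation. OrbMol v2 was fitted to ωB97M-V/def2-TZVPD; a small network trained at this level on like steps corrected its electronic energies. Electronic energies include no zero-point energy, and a hydrogen moves in this step. Energies are gas-phase electronic energy, counted from the first minimum. The climb comes to a 12.9 kcal/mol barrier. The barrier rests on one starting conformer. Forms with the ligands rearranged were not computed. The forecast of 13.0 kcal/mol for the barrier came out 0.1 kcal/mol too high. The second minimum sits 1.5 kcal/mol below the first. I also read a return barrier of 14.4 kcal/mol. On end minus start the forecaster gave 2.0 kcal/mol, which is 3.5 kcal/mol too high.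

I turn to the geometry. Rh3-C4 is 2.29 Å at the top, and Rh3-C1 is 2.21 Å at the top. C1-C4 reads 1.41 Å at the top, against 1.39 Å at the outset and 1.54 Å at the finish. Rh3-C2 reads 1.97 Å at the top, against 1.92 Å at the outset and 1.88 Å at the finish. At the top the angle C1-Rh3-H3 comes to 78°, and the angle Rh3-H3-C4 is 92° at the top. Now the hydrogen itself. Rh3-H3 runs from 1.56 Å at the outset to 1.63 Å at the top. For Rh3-H3 at the saddle point the guess, 1.63 Å, equals what was computed. C4-H3 passes from 1.57 Å at the top to 1.09 Å at the finish. For C4-H3 in the transition structure the forecast stood at 1.73 Å, 0.16 Å too long.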